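The bonds to be made in `C[N:2]=[N+:8]=[N-:4].Fc1cc(F)cc(C[C:3]#[CH:9])c1>>C[n:2]1[n:8][n:4][cH:9][c:3]1Cc1cc(F)cc(F)c1` are N2-C3, which joins the substituted nitrogen of the azide to the substituted carbon of the alkyne, and N4-C9, which joins the terminal nitrogen to the terminal carbon; no bond breaks outright, while the drawn double bonds N2-N8 and N8-N4 and the drawn triple bond C3-C9 become bonds of a new ring. One reactant is methyl azide, a chain of three nitrogen atoms. Its methyl group sits on N2, the central N8 bears a formal positive charge, and the terminal N4 bears a formal negative charge. The other reactant is a terminal alkyne. Its end carbon, C9, carries a hydrogen atom, and its inner carbon, C3, carries a methylene group. That methylene carbon links the alkyne to a phenyl ring with fluorine atoms at both positions meta to it. The product holds one new ring of five atoms, three nitrogen and two carbon, a triazole. In this ring, C3 now bears the methylene group next to the methyl-bearing N2, and C9 bears the one ring hydrogen atom. This reaction's class has a card (a summary in numbers, counted over reactions of one class), which rests on 52 reactions of our own computing; each is, as drawn, a 1,3-dipolar cycloaddition of an azide to an alkyne; they all pair an azide with a terminal alkyne; the card takes, of each reaction, the path that bonds the substituted carbon of the alkyne to the substituted nitrogen of the azide. From member to member of the card the group on the azide's nitrogen and the group on the methylene carbon beside a terminal triple bond change; as drawn they differ in nothing else. Measured from the separated molecules, every barrier here is an electronic energy at ωB97M-V/def2-TZVP//B3LYP-D3(BJ)/def2-SVP in the gas phase. The barriers on the card centre on a median of 18.0 kcal/mol and, for eight of ten, stay between 16.4 kcal/mol and 19.3 kcal/mol. Tried on its own members, each left out in turn, the median of the others misses the calculated barrier by 1.1 kcal/mol on the mean; 88% of these estimates lie within two kcal/mol. Without this reaction in the count the card's median, its estimate, is 18.0 kcal/mol. This reaction's calculated barrier is 18.1 kcal/mol. Among the card's barriers this one lies inside the span that holds eight of ten. The estimate stands 0.1 kcal/mol too low, which is smaller than the 1.1 kcal/mol that the card errs by on the mean. At the saddle point, the card has N2-C3 between 2.20 Å and 2.25 Å in eight of ten reactions and estimates 2.23 Å; calculated: 2.23 Å; the card has N4-C9 between 2.10 Å and 2.16 Å in eight of ten reactions and estimates 2.12 Å; calculated: 2.12 Å. Which of the two forming bonds is the longer, the estimate has right: N2-C3.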